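`COC(=O)C[C:9]#[N+:3][S-:1].C/[CH:6]=[CH:4]/OC(F)(F)F`

A methyl group sits on C6 and a trifluoromethoxy group on C4 of the alkene, and a methylene group carrying a methyl ester sits on C9 of its partner, in the reaction `COC(=O)C[C:9]#[N+:3][S-:1].C/[CH:6]=[CH:4]/OC(F)(F)F>>COC(=O)C[C:9]1=[N:3][S:1][C@H:6](C)[C@H:4]1OC(F)(F)F`. The step drawn here, read from left to right, is a 1,3-dipolar cycloaddition of a nitrile sulfide to an alkene. In `COC(=O)C[C:9]#[N+:3][S-:1]`, the methylene carbon links the ester group to C9, and C9 is joined to N3 by a triple bond. N3 carries a single bond to the terminal sulfur S1. The formal charges are drawn as plus on N3 and minus on S1. S1 has no other substituent, and the methylene group is the only substituent on C9. The partner `C/[CH:6]=[CH:4]/OC(F)(F)F` is a disubstituted alkene with the double bond C4-C6. Each of these two carbons bears one hydrogen. C6 carries the methyl group, while C4 is bonded to the oxygen of the trifluoromethoxy group, and that oxygen is linked to a carbon with three fluorines. The two substituents are drawn trans across C4-C6. Two bonds form in this step. C9-C4 joins the carbon end of `COC(=O)C[C:9]#[N+:3][S-:1]` to the oxygen-bearing alkene carbon, and S1-C6 joins its sulfur end to the methyl-bearing alkene carbon. C9-N3 drops to a double bond, and C4-C6 drops to a single bond. None of the drawn bonds breaks outright. The product `COC(=O)C[C:9]1=[N:3][S:1][C@H:6](C)[C@H:4]1OC(F)(F)F` carries no formal charges and holds a new five-membered ring of C9, N3, S1, C6 and C4. In this ring, C9 bears the ester-carrying methylene group, C6 bears the methyl group and one hydrogen, and C4 bears the trifluoromethoxy group and one hydrogen. C6 and C4 are drawn as stereocentres. Both barriers count from the separated molecules, at B3LYP-D3(BJ)/def2-SVP in the gas phase, with geometries and harmonic frequencies of that level; in this class two molecules meet at the saddle point. Zero-point energy is what a molecule's vibrations keep at absolute zero; a barrier takes in its change from starting point to saddle point. In electronic energy 4.5 kcal/mol, with zero-point energy 5.5 kcal/mol: this reaction's correction comes to +1.0 kcal/mol. In the 491 reactions counted for this class the median correction is +1.0 kcal/mol, four in five from +0.7 kcal/mol to +1.3 kcal/mol. For a further reaction of the class: its electronic barrier plus 1.0 kcal/mol, margin 0.3 kcal/mol: enough in at least four of five counted reactions. For this reaction the sum is 5.5 kcal/mol, the computed barrier 5.5 kcal/mol: a gap of 0.0 kcal/mol, inside the margin.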